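How high is the barrier of the reaction `c1coc(-[c:9]2nc[cH:2][n:1][n:7]2)n1.c1coc(C[C:8]#[CH:5])n1>>c1coc(C[c:8]2[c:9](-c3ncco3)nc[cH:2][cH:5]2)n1.[N:7]#[N:1]`, and what does that number count? Two bonds have to be made: C2-C5 forms and C9-C8 forms. Two have to be broken: C2-N1 breaks and N7-C9 breaks. C2 and C9 belong to the six-membered ring of the left-hand molecule, which holds N1 and N7 side by side, and C9 also carries the oxazole ring. C5 is the terminal carbon of the alkyne, and C8 is its inner carbon, which carries the methylene group. C5 and C8 end up in a new six-membered ring, and N1 and N7 leave as dinitrogen.

As drawn, from left to right, this step is a Diels-Alder reaction of a triazine or pyridazine with an alkyne in which dinitrogen leaves in the same kinetic step. From the saddle point the path followed at this level leads down to the aromatic ring and dinitrogen and passes the bicyclic adduct's geometry without stopping at a minimum.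

Which number belongs to the saddle point, in which kind of energy, and counted from where? For what comes now, unless the sentence names something else, read every energy as electronic energy at ωB97M-V/def2-TZVP on geometries from B3LYP-D3(BJ)/def2-SVP in the gas phase and every barrier as measured from the separated molecules. On that footing the step has a barrier that comes to 20.8 kcal/mol in electronic energy above the separated molecules at ωB97M-V/def2-TZVP//B3LYP-D3(BJ)/def2-SVP in the gas phase.

The other kinds of energy come next, starting from this bare value. Zero-point energy is the vibrational energy that a molecule retains even at absolute zero. Next in line stands a barrier that comes to 21.5 kcal/mol in electronic energy with zero-point energy above the separated molecules at ωB97M-V/def2-TZVP//B3LYP-D3(BJ)/def2-SVP in the gas phase. One term further on, the calculation has a barrier that comes to 20.9 kcal/mol in enthalpy above the separated molecules at ωB97M-V/def2-TZVP//B3LYP-D3(BJ)/def2-SVP in the gas phase. The saddle point then shows a barrier that comes to 36.2 kcal/mol in free energy (harmonic, 1 atm) above the separated molecules at ωB97M-V/def2-TZVP//B3LYP-D3(BJ)/def2-SVP in the gas phase.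

Two further variations remain, the treatment of low modes and the standard state. The first gives a barrier that comes to 36.5 kcal/mol in free energy (low modes after Grimme, 1 atm) above the separated molecules at ωB97M-V/def2-TZVP//B3LYP-D3(BJ)/def2-SVP in the gas phase. The second gives a barrier that comes to 34.4 kcal/mol in free energy (harmonic, 1 M) above the separated molecules at ωB97M-V/def2-TZVP//B3LYP-D3(BJ)/def2-SVP in the gas phase. With both variations in place, the step has a barrier that comes to 34.6 kcal/mol in free energy (low modes after Grimme, 1 M) above the separated molecules at ωB97M-V/def2-TZVP//B3LYP-D3(BJ)/def2-SVP in the gas phase.

From where is all this counted? The two molecules also form a complex at the reactant end of the path, and that minimum is a second zero. From it the step has a barrier that comes to 28.9 kcal/mol in electronic energy above the complex of the two partners at ωB97M-V/def2-TZVP//B3LYP-D3(BJ)/def2-SVP in the gas phase. The same zero gives a barrier that comes to 32.6 kcal/mol in free energy (harmonic, 1 atm) above the complex of the two partners at ωB97M-V/def2-TZVP//B3LYP-D3(BJ)/def2-SVP in the gas phase. Counted from the complex of the two partners the barrier in electronic energy at B3LYP-D3(BJ)/def2-SVP in the gas phase is 10.8 kcal/mol higher than counted from the separated molecules. The depth of the complex is no sharp number here: in a double-zeta basis close partners borrow each other's basis functions, and that lowers both the complex and the transition state by a few kcal/mol against the separated molecules.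

Where does the step lead? The path shows a reaction energy of -95.9 kcal/mol in electronic energy between the minima at the two ends of the path at B3LYP-D3(BJ)/def2-SVP in the gas phase. It also shows a reaction energy of -99.1 kcal/mol in electronic energy between the minima at the two ends of the path at ωB97M-V/def2-TZVP//B3LYP-D3(BJ)/def2-SVP in the gas phase.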